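`[C:4](c1n[nH]n[n:5]1)(=[O:6])[NH:3][c:2]1[cH:7]ccc(c1C#N)N1CCN(C)CC1`

The bond that turns here is C4-N3, the amide link of this molecule: `[C:4](c1n[nH]n[n:5]1)(=[O:6])[NH:3][c:2]1[cH:7]ccc(c1C#N)N1CCN(C)CC1`. The motion is a rotation about the carbon-nitrogen bond of an N-aryl amide. On one side of that bond, C4 carries O6 and the carbon of a tetrazole ring, and N5 is a ring nitrogen bonded to that same carbon. On the other side, N3 carries H3 and C2, a carbon of a benzene ring. Next to C2 that ring bears a nitrile, and the carbon beyond the nitrile holds a piperazine ring with a methyl group on its far nitrogen. A neural network potential named OrbMol v2 provided the energies and geometries.

The forecaster took the start for an ordinary secondary amide, with C2 on the side of O6 and H3 turned toward the tetrazole, where it could reach N5 in an internal hydrogen bond. That start, the forecaster judged, enjoyed full amide resonance and was especially well stabilised. Turning about C4-N3, the forecaster reasoned, broke the overlap of the nitrogen lone pair with the carbonyl and gave up the contact between H3 and N5. The aryl ring shared that lone pair and lowered the barrier, in this view, while the electron-poor tetrazole made the carbonyl a stronger acceptor and the electron-poor nitrile-bearing ring competed poorly, and both pushed the barrier back up; but the forecaster was mistaken about the nitrile's effect, since an electron-poor ring competes more strongly for the lone pair and so tends to lower the barrier. With the lost hydrogen bond added, the forecaster placed the barrier somewhat above that of a simple anilide. At the end the forecaster saw H3 beside O6 and the crowded aryl ring forced to twist as it faced the tetrazole, and with no hydrogen bond left, judged that form clearly above the start. At the saddle, the forecaster reasoned, the axis lost its partial double-bond character and stretched.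

Now follow the calculation. At the outset C2 stands on the side of O6, and at the finish H3 does. At the outset the torsion angle O6-C4-N3-C2 is about 5°, at the top -75°, at the finish about 180°. At the outset the torsion O6-C4-N3-H3 is about 170°, at the top 57°, at the finish about 10°. At the top C2 and H3 straddle the carbonyl plane and lean toward O6.

How much does the crossing cost? Values are gas-phase electronic energy, counted from the first minimum, where nothing else is named. You pay a climb of 17.0 kcal/mol in electronic energy to the saddle point, and the calculation returns a barrier of 16.9 kcal/mol in free energy at 298 K, Grimme's treatment of low modes. A single starting conformer underlies the barrier. How did the forecast fare? For the barrier in electronic energy the guess came to 18.0 kcal/mol, 1.0 kcal/mol too high. Only one of the two paths over the top was computed.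

Where does the turn leave you? The end lies 4.6 kcal/mol above the start in electronic energy. In free energy at 298 K, the end minus the start is 4.4 kcal/mol. The guess of 8.5 kcal/mol for the end minus the start in electronic energy was 3.9 kcal/mol too high. From there you face a barrier of 12.4 kcal/mol in electronic energy for the way back. The potential imitates ωB97M-V in def2-TZVPD.

And the axis itself? At the top C4-N3 comes to 1.44 Å; it is 1.37 Å at the outset and 1.37 Å at the finish. The guess of 1.43 Å for the axis at the saddle point ended up 0.01 Å too short. At the top the total of the bond angles around N3 comes to about 340°; it is 359° at the outset and 360° at the finish. C4-O6 is 1.21 Å at the outset, 1.20 Å at the top and 1.21 Å at the finish. What becomes of the contact on the tetrazole side? The contact H3···N5 goes from 2.3 Å at the outset to 3.5 Å at the top and to 3.9 Å at the finish. Does the aryl ring stay still? The group joined through C2-N3 turns as well. The tilt about C2-N3, counted from flat, moves from about 55° through about 30° at the top to about 60°.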